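The bonds that have to be broken in `O=[S:2]1(=O)[CH2:6][C:7](C(F)F)=[CH:3][C@H:9]1c1ccccc1>>O=[S:2]=O.FC(F)[C:7](=[CH2:6])/[CH:3]=[CH:9]\c1ccccc1` are C6-S2 and C9-S2, and no bond has to be made between atoms that are not already joined. As drawn, from left to right, this step is a cheletropic loss of sulfur dioxide from a 3-sulfolene to a diene. The reactant holds a five-membered ring of one sulfur and four carbon atoms, closed through S2, C6, C7, C3 and C9. Besides its two ring bonds, S2 carries two oxygen atoms, each drawn with a double bond. C6 is a methylene carbon between S2 and C7. C7 bears a difluoromethyl group and is joined to C3 by the one carbon-carbon double bond of the ring. C3 carries one hydrogen. C9 stands between C3 and S2, carries one hydrogen and a phenyl group, and is the one stereocentre of the reactant. When C6-S2 and C9-S2 break, S2 leaves with both of its oxygen atoms as a molecule of sulfur dioxide. The four ring carbons remain as an open chain running C6, C7, C3, C9. In this chain C6-C7 rises to a double bond, C3-C9 rises to a double bond, and C7-C3 drops to a single bond. C6 is now a terminal methylene group. As drawn, C7 and the phenyl group stand on the same side of the C3-C9 double bond. No structure was relaxed in a solvent model: each such model acts on the gas-phase geometries as they are; each barrier stands above the reactant at its lowest located minimum; one level serves throughout, B3LYP-D3(BJ)/def2-SVP, and the energies are electronic. In the gas phase this step's barrier is 19.0 kcal/mol; in a conductor-like polarizable continuum model of toluene it is 20.1 kcal/mol: a change of +1.1 kcal/mol. Among the steps counted for the class, 494 in all, the shifts centre on a median of +0.7 kcal/mol, with eight of ten inside +0.1 kcal/mol to +1.2 kcal/mol; this step is one of the counted; it lies within that span. For a further step that belongs to this class, to get the barrier in the conductor-like model of toluene, add 0.7 kcal/mol to the one in the gas phase; the margin that goes with the estimate is 0.6 kcal/mol (so far does the span reach from its median); the margin takes up the spread of the shift: how near a continuum model comes to a real solvent is another matter; at 0.6 kcal/mol the margin is over half of the median's 0.7 kcal/mol: the rule says which way the barrier shifts rather than how far. On the present step 19.0 kcal/mol plus 0.7 kcal/mol comes out at 19.7 kcal/mol, while the conductor-like model of toluene gives 20.1 kcal/mol, so that 0.4 kcal/mol lies between the two, inside the margin; the barrier in the gas phase, left as it is, lies 1.1 kcal/mol from the value computed in the conductor-like model of toluene. On the same geometries the more reliable ωB97M-V/def2-TZVP gives this step a gas-phase barrier of 34.4 kcal/mol.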